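Let me start with what is drawn. The reactant is `C[Si](C)(C)[C:6]1=[C:9](C#N)[C@H:3]2O[C@@H:8]1[CH:1]=[CH:2]2`. The carbon skeleton is a six-membered ring, and an oxygen bridge spans it. That oxygen sits between C3 and C8, so these two carbons are the bridgeheads. Two two-carbon bridges run between them. One is C1 and C2, joined by a double bond and carrying only hydrogens. The other is C6 and C9, also joined by a double bond. C6 carries the trimethylsilyl group. C9 carries the cyano group. C6 is bonded to C8, and C9 is bonded to C3.

So I see a fork. Either two-carbon bridge can leave, and the oxygen stays with the bridgeheads either way.

The first path is drawn as `C[Si](C)(C)[C:6]1=[C:9](C#N)[C@H:3]2O[C@@H:8]1[CH:1]=[CH:2]2>>C[Si](C)(C)[c:6]1[c:9](C#N)[cH:3]o[cH:8]1.[CH:2]#[CH:1]`. C3-C2 and C8-C1 break. Acetylene, `C#C`, leaves, and the furan `C[Si](C)(C)c1cocc1C#N` remains, with both groups still on its ring. I will call this the acetylene path.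

The second path is drawn as `C[Si](C)(C)[C:6]1=[C:9](C#N)[C@H:3]2O[C@@H:8]1[CH:1]=[CH:2]2>>C[Si](C)(C)[C:6]#[C:9]C#N.o1[cH:3][cH:2][cH:1][cH:8]1`. C3-C9 and C8-C6 break. The alkyne `C[Si](C)(C)C#CC#N` leaves, and the parent furan `c1ccoc1` remains. I will call this the alkyne path.

Two bonds break on each path, and both paths break them at C3 and C8. What differs is the partner carbon at each bridgehead. The two groups sit on the bridge that leaves only on the alkyne path.

What should those groups do? The forecaster reasoned that carbons losing their sigma bonds would take on partial radical and charge character at the transition state. It reasoned that a cyano group on such a carbon would be an excellent stabiliser of that character. It thought that the trimethylsilyl group on the neighbouring carbon would also stabilise developing electron density. With only hydrogens on C1 and C2, the acetylene path should have nothing on the departing fragment to stabilise its transition state. The forecaster judged that the furan of that path would be an electron-rich ring burdened with withdrawing groups. It thought that acetylene would leave as an unstabilised, high-energy molecule. The alkyne path would instead return an electron-rich diene and an electron-poor alkyne, a matched pair. The forecaster expected that the alkyne path would have the lower barrier by a clear gap.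

Unless something else is named, an energy here is an electronic energy at ωB97M-V/def2-TZVP on geometries from B3LYP-D3(BJ)/def2-SVP in the gas phase, and a barrier is counted from the reactant at its lowest located minimum. On the barriers, the blind forecast that the loss of more substituted bridge path would have the lower barrier holds: the barrier in electronic energy above the reactant at its lowest located minimum at ωB97M-V/def2-TZVP//B3LYP-D3(BJ)/def2-SVP in the gas phase on the loss of more substituted bridge path, 32.9 kcal/mol, is lower than that on the loss of less substituted bridge path, 41.7 kcal/mol. The blind forecast of 6.0 kcal/mol for the gap by which the loss of more substituted bridge path would lie below the other, both barriers taken in electronic energy above the reactant at its lowest located minimum at ωB97M-V/def2-TZVP//B3LYP-D3(BJ)/def2-SVP in the gas phase, came out 2.8 kcal/mol too small.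

Now I follow each path to its transition state. I take the acetylene path first. The two bonds to watch are C3-C2 and C8-C1. C8-C1 at the transition state of the loss of less substituted bridge path, 2.20 Å, is longer than C3-C2, 2.10 Å.

Then the alkyne path. Here I watch C3-C9 and C8-C6. C8-C6 at the transition state of the loss of more substituted bridge path, 2.05 Å, is shorter than C3-C9, 2.18 Å.

I have both saddle points in view, and I can commit to the comparison of the two barriers. The loss of more substituted bridge path is favoured over the loss of less substituted bridge path, of the paths computed. For the size of the gap, the barrier in electronic energy above the reactant at its lowest located minimum at ωB97M-V/def2-TZVP//B3LYP-D3(BJ)/def2-SVP in the gas phase of the loss of less substituted bridge path lies 8.8 kcal/mol above that of the loss of more substituted bridge path.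

Next I turn to the end points of the two paths. I count the separate products on each side against the reactant. The reaction energy in electronic energy between the separate, relaxed molecules of the two sides at ωB97M-V/def2-TZVP//B3LYP-D3(BJ)/def2-SVP in the gas phase on the loss of less substituted bridge path, 16.0 kcal/mol, is higher than that on the loss of more substituted bridge path, 10.8 kcal/mol.

Then I set the two transition states side by side. By bond order is meant the Wiberg bond order in the IAO basis, at B3LYP-D3(BJ)/def2-SVP. The two paths are about the same in the mean share of their change in bond order that the two breaking bonds have made and the synchronicity, all at the transition state. As for position along the path, the transition state is central in both paths.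

One last pair of barriers comes from the calculation that gave the geometries. The barrier in electronic energy above the reactant at its lowest located minimum at B3LYP-D3(BJ)/def2-SVP in the gas phase on the loss of less substituted bridge path, 37.2 kcal/mol, is higher than that on the loss of more substituted bridge path, 26.6 kcal/mol.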